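Which bonds have to be made and broken in `C/[N:2]=[C:8](C(F)(F)F)/[CH:9]=[CH:5]\[O:7][Si:1](C)(C)C>>C[N:2](/[C:8](C(F)(F)F)=[CH:9]\[CH:5]=[O:7])[Si:1](C)(C)C`? The step drawn here, read from left to right, is a 1,5-shift of a silyl group from oxygen to nitrogen. Start on the left-hand side, where you see one molecule built on an open chain of five heavy atoms: O7, C5, C9, C8, N2. What does each of them bear? O7 is bonded to Si1, the silicon of a trimethylsilyl group, and is singly bonded to C5. C5 and C9 each carry one hydrogen and are joined by a double bond. C9 is singly bonded to C8, and C8 bears a trifluoromethyl group. C8 is doubly bonded to N2, and N2 carries one methyl group. So you are looking at a silyl enol ether at one end of the chain and an imine at the other.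

Now the changes. N2-Si1 is the one bond that forms, and O7-Si1 is the one bond that breaks. What happens to the four bonds of the chain between those two ends? Each of them changes its order, and none is made or lost outright. C8-C9 rises to a double bond, and C5-O7 rises to a double bond. N2-C8 drops to a single bond, and C9-C5 drops to a single bond. Is anything else touched? The trifluoromethyl group stays on C8, and the methyl group stays on N2. The three methyl groups stay on Si1. The right-hand molecule is thus an aldehyde at the C5 end, and N2 now bears the trimethylsilyl group as well as its methyl group.

Counted from the reactant at its lowest located minimum: electronic energies, gas phase, geometries from B3LYP-D3(BJ)/def2-SVP throughout. This step's barrier reads 9.9 kcal/mol at B3LYP-D3(BJ)/def2-SVP and 12.1 kcal/mol at B3LYP-D3(BJ)/def2-TZVP, a move by +2.2 kcal/mol. Among the 45 steps of its class computed alike the median move is +1.1 kcal/mol; between +0.7 kcal/mol and +2.3 kcal/mol lie eight of ten: this step lies inside that span. In eight of ten or more of these steps the class's median, added to the barrier at B3LYP-D3(BJ)/def2-SVP, gave the barrier at B3LYP-D3(BJ)/def2-TZVP to within 1.2 kcal/mol: on a next step of the class computed alike allow for that much. This step's own sum, 11.0 kcal/mol, misses its barrier at B3LYP-D3(BJ)/def2-TZVP by 1.1 kcal/mol: within the allowance; with nothing added the two barriers lie 2.2 kcal/mol apart; this step is one of the 45 steps counted.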